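`C/[C:3](=[N:1]\c1ccc(F)cc1)[O:7][c:5]1ccccc1`

A: Start with C3 in `C/[C:3](=[N:1]\c1ccc(F)cc1)[O:7][c:5]1ccccc1`. It carries a methyl group, a double bond to N1 and a single bond to O7. N1 bears a para-fluorophenyl ring, and O7 bears a plain phenyl ring through its ring carbon C5.

B: So N1 and O7 both sit on C3, and each of them holds an aryl ring. Where does the fluorine stand relative to the reacting atoms?

A: It stands on the ring at N1, para to the ring carbon bonded to N1. No bond of that ring changes in this step.

B: And the plain phenyl ring? What becomes of it?

A: The whole step as drawn is `C/[C:3](=[N:1]\c1ccc(F)cc1)[O:7][c:5]1ccccc1>>C[C:3]([N:1](c1ccc(F)cc1)[c:5]1ccccc1)=[O:7]`. The phenyl ring passes from oxygen to nitrogen. N1 and O7 are both bonded to C3, so the ring shifts between the two ends of one short chain of atoms.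

B: Then C5 is the carbon that changes partner. What does that do to the centre at C3?

A: C3 stays bonded to the methyl group, to N1 and to O7, and those last two bonds trade their orders. In `C[C:3](=[O:7])[N:1]([c:5]1ccccc1)c1ccc(F)cc1`, O7 is a carbonyl oxygen with C3 as its one neighbour. N1 now carries three groups: C3 and the two aryl rings. The product is a tertiary amide.

B: So one bond forms, one bond breaks, and two others change order, all in a single step as drawn. How high is the climb for that shift?

A: Each number in a solvent rests on single points at the gas-phase geometries, in electronic energy at B3LYP-D3(BJ)/def2-SVP, and is set against the gas phase; the barrier is counted from the minimum at the reactant end of the path; up to 0.5 kcal/mol counts as about the same.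

A: The calculation finds a barrier of 41.8 kcal/mol in the gas phase.

B: Acetonitrile lowers the barrier by 1.3 kcal/mol in the conductor-like model and lowers it by 1.7 kcal/mol in SMD.

A: Toluene lowers the barrier by 0.7 kcal/mol in the conductor-like model and lowers it by 1.1 kcal/mol in SMD.

B: Of the two solvents in the conductor-like model, acetonitrile gives the lower barrier, by 0.6 kcal/mol.

A: Charges are IAO charges.

B: The labelled atoms are the nitrogen N1, the methyl-bearing carbon C3, the oxygen O7 and the phenyl ring carbon C5: C5-N1 forms, C5-O7 breaks, O7-C3 rises to a double bond and C3-N1 drops to a single bond.

A: Signs aside, the labelled atoms bear about as much charge at the transition state as at the reactant end of the path.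

A: In every 100 steps computed alike whose labelled atoms bear about as much charge, signs aside, at the transition state, acetonitrile in the conductor-like model lowers the barrier in 46, raises it in 18 and leaves it about the same in 36: this step belongs to the 46 with the lower barrier; in SMD acetonitrile lowers this step's barrier.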